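`C[C@@H:9]1[C:5](=O)[CH:4]=[C:8]1c1ccco1`

Look at the four-membered ring in front of you. C5 carries the ring's carbonyl oxygen, and C9 next to it carries a methyl group and a hydrogen. C8 carries a furan ring, and C4 carries one hydrogen and shares the ring's double bond with C8. What becomes of this ring? Write the step out: `C[C@@H:9]1[C:5](=O)[CH:4]=[C:8]1c1ccco1>>C/[CH:9]=[C:8](\c1ccco1)[CH:4]=[C:5]=O`. The step drawn here, read from left to right, is an electrocyclic ring opening of a cyclobutenone to a vinylketene.

Now walk through the bonds. Which one goes? C5-C9 breaks, and the ring is gone. What about the rest of the skeleton? C4-C8 drops to a single bond, C8-C9 rises to a double bond, and C5-C4 rises to a double bond, so C5 ends up doubly bonded to both C4 and oxygen. The methyl group stays on C9 and the furan ring stays on C8.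

The saddle point and the minima on both sides of it were optimised at B3LYP-D3(BJ)/def2-SVP. Every other level you meet here is a single point on those geometries. That leaves two questions for you. How high is the barrier of this step, and how far does that number differ from level to level?

Energies are given in electronic energy at B3LYP-D3(BJ)/def2-SVP in the gas phase, unless something else is named, and a barrier is counted from the minimum at the reactant end of the path. The calculation gives the step a barrier in electronic energy above the minimum at the reactant end of the path at B3LYP-D3(BJ)/def2-SVP in the gas phase that comes to 25.0 kcal/mol.

What do the single points give? Take them name by name. The first one assigns the step a barrier in electronic energy above the minimum at the reactant end of the path at M06-2X/def2-TZVP//B3LYP-D3(BJ)/def2-SVP in the gas phase that comes to 27.1 kcal/mol. The second one shows a barrier in electronic energy above the minimum at the reactant end of the path at PBE0-D3(BJ)/def2-TZVP//B3LYP-D3(BJ)/def2-SVP in the gas phase that comes to 26.4 kcal/mol. The third one brings a barrier in electronic energy above the minimum at the reactant end of the path at ωB97X-D/def2-SVP//B3LYP-D3(BJ)/def2-SVP in the gas phase that comes to 30.0 kcal/mol. The fourth one, with the same name and another basis set, yields a barrier in electronic energy above the minimum at the reactant end of the path at ωB97X-D/def2-TZVP//B3LYP-D3(BJ)/def2-SVP in the gas phase that comes to 28.5 kcal/mol.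

Now turn to the two ends of the path. What separates the ring from the open chain? The two minima stand apart by a 2.3 kcal/mol reaction energy in electronic energy between the minima at the two ends of the path at B3LYP-D3(BJ)/def2-SVP in the gas phase. The first single point returns a 1.0 kcal/mol reaction energy in electronic energy between the minima at the two ends of the path at M06-2X/def2-TZVP//B3LYP-D3(BJ)/def2-SVP in the gas phase. Next comes a 5.4 kcal/mol reaction energy in electronic energy between the minima at the two ends of the path at PBE0-D3(BJ)/def2-TZVP//B3LYP-D3(BJ)/def2-SVP in the gas phase. The third entry is a 5.9 kcal/mol reaction energy in electronic energy between the minima at the two ends of the path at ωB97X-D/def2-SVP//B3LYP-D3(BJ)/def2-SVP in the gas phase. The fourth entry is a 4.2 kcal/mol reaction energy in electronic energy between the minima at the two ends of the path at ωB97X-D/def2-TZVP//B3LYP-D3(BJ)/def2-SVP in the gas phase.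

So how far does each barrier sit from the one at the level of the geometry? Go through them in the same order. Start with the first single point: from B3LYP-D3(BJ)/def2-SVP to M06-2X/def2-TZVP//B3LYP-D3(BJ)/def2-SVP the barrier, counted from the minimum at the reactant end of the path, rises by 2.1 kcal/mol; both barriers are in electronic energy in the gas phase. For the second, from B3LYP-D3(BJ)/def2-SVP to PBE0-D3(BJ)/def2-TZVP//B3LYP-D3(BJ)/def2-SVP the barrier, counted from the minimum at the reactant end of the path, rises by 1.4 kcal/mol; both barriers are in electronic energy in the gas phase. For the third, from B3LYP-D3(BJ)/def2-SVP to ωB97X-D/def2-SVP//B3LYP-D3(BJ)/def2-SVP the barrier, counted from the minimum at the reactant end of the path, rises by 5.0 kcal/mol; both barriers are in electronic energy in the gas phase. And for the fourth, from B3LYP-D3(BJ)/def2-SVP to ωB97X-D/def2-TZVP//B3LYP-D3(BJ)/def2-SVP the barrier, counted from the minimum at the reactant end of the path, rises by 3.5 kcal/mol; both barriers are in electronic energy in the gas phase.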